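Before any barrier is trusted, the drawing has to be read: `CC[C:9]([CH:8]=[CH2:4])=[CH2:7].FC[CH:6]=[O:3]>>CC[C:9]1=[CH:8][CH2:4][O:3][C@H:6](CF)[CH2:7]1`. C9 carries the ethyl group and stands directly next to C7, a methylene end, and to C8, which in turn leads to C4, the other methylene end. C6 carries the fluoromethyl group and one hydrogen, and it is double-bonded to O3. Two bonds form, C7-C6 and C4-O3. C6-O3, C7-C9 and C8-C4 each drop to a single bond, and C9-C8 rises to a double bond. The drawn product `CC[C:9]1=[CH:8][CH2:4][O:3][C@H:6](CF)[CH2:7]1` is a six-membered ring with the ethyl group on C9 and the fluoromethyl group on C6. The step drawn here, read from left to right, is a hetero-Diels-Alder reaction of a diene with a heterodienophile.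

The saddle point and the minima on both sides were optimised at B3LYP-D3(BJ)/def2-SVP in gas phase. At that saddle point the reacting atoms form a ring of six atoms, and its shape is endo. Each further level is a single point on those same geometries. Three things have to be known. How high does the saddle point stand? What does the whole step release? How far does each answer depend on the level chosen?

Unless the sentence names something else, read every energy as electronic energy at B3LYP-D3(BJ)/def2-SVP in the gas phase and every barrier as measured from the separated molecules. Starting from the geometry's own level, the calculation gives a barrier that comes to 13.6 kcal/mol in electronic energy above the separated molecules at B3LYP-D3(BJ)/def2-SVP in the gas phase. The step as a whole carries a reaction energy of -30.6 kcal/mol in electronic energy between the separate, relaxed molecules of the two sides at B3LYP-D3(BJ)/def2-SVP in the gas phase.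

A sceptic asks next about the dispersion term: what stands at B3LYP/def2-SVP, on the same geometries? Single points on those geometries return a barrier that comes to 20.9 kcal/mol in electronic energy above the separated molecules at B3LYP/def2-SVP//B3LYP-D3(BJ)/def2-SVP in the gas phase. At B3LYP-D3(BJ)/def2-SVP, in electronic energy, the D3(BJ) dispersion term lowers the barrier, counted from the separated molecules, by 7.3 kcal/mol. For the whole step there is a reaction energy of -25.5 kcal/mol in electronic energy between the separate, relaxed molecules of the two sides at B3LYP/def2-SVP//B3LYP-D3(BJ)/def2-SVP in the gas phase.

Two further levels remain to be questioned, each with a functional and a basis set of its own. What does M06-2X/6-31G(d) say of this saddle point? Single points on the same geometries bring a barrier that comes to 15.8 kcal/mol in electronic energy above the separated molecules at M06-2X/6-31G(d)//B3LYP-D3(BJ)/def2-SVP in the gas phase. From B3LYP-D3(BJ)/def2-SVP to M06-2X/6-31G(d)//B3LYP-D3(BJ)/def2-SVP the barrier, counted from the separated molecules, rises by 2.2 kcal/mol; both barriers are in electronic energy in the gas phase. The whole step appears with a reaction energy of -36.6 kcal/mol in electronic energy between the separate, relaxed molecules of the two sides at M06-2X/6-31G(d)//B3LYP-D3(BJ)/def2-SVP in the gas phase.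

And what remains to be asked of PBE0-D3(BJ)/def2-TZVP? The same two quantities, taken in turn. The calculation there arrives at a barrier that comes to 15.6 kcal/mol in electronic energy above the separated molecules at PBE0-D3(BJ)/def2-TZVP//B3LYP-D3(BJ)/def2-SVP in the gas phase. The whole step appears with a reaction energy of -34.1 kcal/mol in electronic energy between the separate, relaxed molecules of the two sides at PBE0-D3(BJ)/def2-TZVP//B3LYP-D3(BJ)/def2-SVP in the gas phase. From B3LYP-D3(BJ)/def2-SVP to PBE0-D3(BJ)/def2-TZVP//B3LYP-D3(BJ)/def2-SVP the barrier, counted from the separated molecules, rises by 2.0 kcal/mol; both barriers are in electronic energy in the gas phase.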